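Which bonds have to change in `C[n:3]1[n:9][n:5][c:6](-c2ccc(-c3ccoc3)cc2)[n:4]1>>C[N-:3][N+:4]#[C:6]c1ccc(-c2ccoc2)cc1.[N:9]#[N:5]`, and what does each reacting atom bear on either side?

C6-N5 and N3-N9 are the two bonds that have to break. No bond forms between atoms that were apart: C6-N4 and N9-N5 stay in place and end as triple bonds. As drawn, from left to right, this step is a loss of dinitrogen from a 2,5-disubstituted tetrazole to a nitrile imine.

Take the reactant, `C[n:3]1[n:9][n:5][c:6](-c2ccc(-c3ccoc3)cc2)[n:4]1`, piece by piece. Its ring has five atoms, four nitrogens and one carbon, and runs N3, N9, N5, C6, N4 and back to N3. N3 carries the methyl group beside its two ring neighbours. C6 carries an aryl group: a benzene ring which, at the position opposite its bond to C6, holds a furan ring, joined through the carbon next but one to the furan oxygen. N9, N5 and N4 bear no substituent. N9 and N5 are neighbours, and they form the stretch of the ring between N3 and C6. N4 is bonded to N3 and to C6 on both sides of the reaction. The benzene and furan rings hold none of the changing bonds, and the reactant carries no formal charge.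

Cutting C6-N5 and N3-N9 takes N9 and N5 out of the ring as one unit, dinitrogen, `N#N`, with its triple bond. What remains is the open chain `C[N-:3][N+:4]#[C:6]c1ccc(-c2ccoc2)cc1`. New in it are the triple bond C6-N4, a positive formal charge on N4, and a negative formal charge on N3, which now bears the methyl group and N4 alone. C6 bears the aryl group and N4.

Geometries from B3LYP-D3(BJ)/def2-SVP; on them electronic energies in the gas phase, barriers from the reactant at its lowest located minimum. 50.6 kcal/mol at M06-2X/def2-TZVP, 51.8 kcal/mol at ωB97M-V/def2-TZVP: this step's barrier moves by +1.2 kcal/mol between the two. In its class, 171 steps computed alike, the same change comes to +1.3 kcal/mol in the median and to between +0.7 kcal/mol and +1.8 kcal/mol in eight of ten: this step lies inside that span. For a next step of this class computed alike: add the class's median to the barrier at M06-2X/def2-TZVP and allow for 0.6 kcal/mol: in eight of ten or more of these steps the sum lay that near the barrier at ωB97M-V/def2-TZVP. For this step too the sum came within the allowance: 51.9 kcal/mol, 0.1 kcal/mol from its barrier at ωB97M-V/def2-TZVP; without the median added the miss is 1.2 kcal/mol; this step is one of the 171 steps counted.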